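The bonds to be made and broken stand in the labelled reaction `COC(OC)[C@@:3]1([Se@@:8](C)=[O:4])CC[CH2:7]1>>COC(OC)[C:3]1=[CH:7]CC1.C[Se:8][OH:4]`: H7-O4 forms, while H7-C7 and C3-Se8 break. The step drawn here, read from left to right, is a selenoxide syn elimination. The reactant, `COC(OC)C1([Se@@](C)=O)CCC1`, is a cyclobutane. Its ring carbon C3 bears the selenium atom Se8 and a dimethoxymethyl group. Se8 holds a methyl group and the oxygen atom O4, to which it is drawn with a double bond. C7 is a ring methylene carbon bonded to C3, and H7 is one of its two hydrogens. Se8 is drawn as a stereocentre on this side alone; the stereo mark on C3 comes only from the labels. The product side has two molecules. One of them, `COC(OC)[C:3]1=[CH:7]CC1`, is a cyclobutene, and the dimethoxymethyl group stands on one of its two alkene carbons. C7-C3 rises to a double bond, and C7 carries one hydrogen in this ring. The other, `C[Se:8][OH:4]`, is an open-chain selenium compound: Se8 holds the methyl group and O4, and O4 holds the former H7. Its selenium-oxygen bond is drawn single. Throughout this class one molecule becomes two; a single level serves throughout, B3LYP-D3(BJ)/def2-SVP in the gas phase, for geometries and harmonic frequencies too; for both reaction energies the reactant side's energy is taken off the product side's: a difference between the separate, relaxed molecules of the two sides. This step has an electronic reaction energy of 6.4 kcal/mol; with zero-point energy it stands at 4.1 kcal/mol: a correction of -2.3 kcal/mol. Splitting one molecule into two turns some vibrations into free motion; each vibration holds zero-point energy even at absolute zero, and the product side carries less of that energy. For the 8,144 computed steps of whatever class in which one molecule becomes two, the largest with 24 non-hydrogen atoms, the middle one of the corrections is -3.8 kcal/mol; four in five stay between -5.0 kcal/mol and -2.4 kcal/mol; without a class to go by, the estimate is the electronic reaction energy less 3.8 kcal/mol, give or take 1.4 kcal/mol. Set apart as this class, 106 counted steps show a median correction of -2.3 kcal/mol, with -2.7 kcal/mol to -1.9 kcal/mol for four in five; this step lies inside that range. On a further step of the class the estimate of the reaction energy with zero-point energy is its electronic reaction energy less 2.3 kcal/mol, give or take 0.4 kcal/mol (how far that range reaches from its median); it is the correction's spread that the margin measures: how accurate the reaction energy is at this level is another matter. For this step the coarser estimate is 2.6 kcal/mol, the computed value 4.1 kcal/mol: 1.5 kcal/mol away, outside the coarser rule's margin of 1.4 kcal/mol. With the class's median, 6.4 kcal/mol less 2.3 kcal/mol, the estimate for this step, 4.1 kcal/mol, meets the computed value to the tenth; on this step the class's rule is the closer of the two.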